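The question: what barrier and what transition state belong to the step `C[O:3]/[CH:8]=[CH:1]\[C:5](=O)NO>>C[O:3][C:5](=O)NO.[CH:8]#[CH:1]`? Seeing these structures, the forecaster thought of a four-center fragmentation of the cis enol ether. As drawn, C1 bears the carbonyl carbon C5 and C8 bears the ether oxygen O3, and the two substituents stand cis on the double bond. C5-O3 forms, C5-C1 breaks, C8-O3 breaks, and C8-C1 rises to the triple bond of acetylene. The ring of the transition state holds four atoms: O3, C8, C1 and C5.

The forecaster reasoned that the cis arrangement should bring C5 and O3 within reach of each other. It judged the four-membered cyclic array to be intrinsically costly, since two bonds would break and only one would form. It thought that turning a conjugated double bond into a linear, poorly stabilized acetylene would add to that cost. The forecaster concluded that the loss of conjugation between alkene and carbonyl and the weak driving force of releasing acetylene would make the reaction endothermic. It reasoned that this should push the transition state toward the product side, so a late transition state was expected. The forecaster expected C5-C1 and C8-O3 to be long already, and it expected C5-O3 to be partly formed. From the cost of the ring and of the acetylene, the forecaster inferred a costly climb.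

The height of the step comes first. Energies are given in electronic energy at ωB97M-V/def2-TZVP//B3LYP-D3(BJ)/def2-SVP in the gas phase, unless something else is named, and a barrier is counted from the minimum at the reactant end of the path. The calculation gives an 88.8 kcal/mol barrier in electronic energy above the minimum at the reactant end of the path at ωB97M-V/def2-TZVP//B3LYP-D3(BJ)/def2-SVP in the gas phase. The blind forecast of 58.0 kcal/mol for the barrier in electronic energy above the minimum at the reactant end of the path at ωB97M-V/def2-TZVP//B3LYP-D3(BJ)/def2-SVP in the gas phase came out 30.8 kcal/mol too low. For the whole step there is a 23.6 kcal/mol reaction energy in electronic energy between the minima at the two ends of the path at ωB97M-V/def2-TZVP//B3LYP-D3(BJ)/def2-SVP in the gas phase.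

Now the two breaking bonds, one at a time. On the carbonyl side the optimised structures have C5-C1 measuring 1.47 Å at the reactant end of the path and then C5-C1 measuring 2.00 Å at the transition state. The forecast of 2.15 Å for C5-C1 came out 0.15 Å too long, which counts as a hit. On the ether side the computed path has C8-O3 measuring 1.33 Å at the reactant end of the path and then C8-O3 measuring 1.88 Å at the transition state. The forecast of 2.00 Å for C8-O3 came out 0.12 Å too long, which counts as a hit. The remaining changing bond appears with C5-O3 measuring 1.57 Å and then C5-O3 measuring 1.35 Å at the product end of the path.

For the remaining numbers, the charges are IAO charges and the bond orders are of Wiberg's kind, in the IAO basis, at B3LYP-D3(BJ)/def2-SVP. Charge comes next. The carbonyl end of the ring carries a charge of 0.42 e on C5 at the reactant end of the path and then a charge of 0.55 e on C5 at the transition state. The ether end carries a charge of -0.28 e on O3 at the reactant end of the path and then a charge of -0.35 e on O3 at the transition state.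

The question now is how far the bonds have come. The bond order of C5-C1 at the transition state, 0.37, and that of C8-O3, 0.38, are about the same. Beside them stand a C5-O3 bond order of 0.67 at the transition state and a C8-C1 bond order of 2.34. C5-O3 has covered 64% of the way to its product bond order, and C5-C1 has covered 64% of the way to its product bond order. C8-O3 has covered 68% of the way to its product bond order. On average the three forming and breaking bonds stand at 65% of their change in bond order, with a synchronicity of 0.98 at the transition state. The blind forecast that the transition state would be late holds: this is a late transition state.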